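On the board we draw `[C@@H:1]1(C#N)CC[CH2:3][N:7]1[C:5](=[O:6])[c:2]1[n:4]c2c(cc1)cc(OC1CCN(CC1)C(C)C)cc2`, case A, and walk from the isopropyl group on the piperidine nitrogen, through the ether oxygen on the opposite side of that ring, and into the quinoline. There we reach C2, a ring carbon bonded to N4 and to the carbonyl carbon C5. Beyond C5 lies N7, the nitrogen of a pyrrolidine ring, whose neighbour C1 carries a nitrile and whose neighbour C3 is a methylene group. Next we draw `C1[C@H](N)[CH2:14][N:13]([C:8](=[O:10])[c:12]2cc3c(c[cH:9]2)[nH]c(-c2c(nc4ccccc4c2)O)c3)[CH2:11]1`, case B, and walk from the hydroxyquinoline through the indole to C12 on its benzene ring. From C12 we cross the carbonyl carbon C8 to N13, again the nitrogen of a pyrrolidine ring, here flanked by the methylene groups C11 and C14. Each shows a turn around the bond from carbon to nitrogen in a tertiary amide. At both moving parts a carbonyl group links an aromatic ring carbon to a pyrrolidine nitrogen, and that nitrogen carries three carbons. The differences are in the neighbours: in case A the aromatic carbon sits beside a ring nitrogen and a nitrile stands on a carbon bonded to the amide nitrogen, whereas in case B the aromatic carbon has carbons on both sides and the amino group stands on the ring carbon bonded to C14. The neural network potential OrbMol v2 produced both geometries and energies. We take case A first. C3 and C1 of case A trade places: C3 is on the side of O6 before the turn, C1 after the turn. The torsion angle O6-C5-N7-C3 of case A is about 0° before the turn, 57° in the transition structure and about 160° after the turn, and the dihedral angle O6-C5-N7-C1 of case A moves from about -165° through -60° in the transition structure to about 0°. At the transition state both groups on N7 of case A lean toward O6, one on each face of the carbonyl plane. C5-N7 of case A reads 1.44 Å at the saddle, against 1.36 Å before the turn and 1.36 Å after the turn. Before the turn the angle sum at N7 of case A is 359°, at the transition state about 330°, after the turn 357°, and C5-O6 of case A moves from 1.22 Å through 1.21 Å in the transition state to 1.22 Å. The group joined through C2-C5 of case A turns as well: before the turn the departure from flat about C2-C5 of case A is about 20°, at the transition state about 5°, after the turn about 25°. Energies are gas-phase electronic energy, measured from the first minimum. We find a saddle point 18.6 kcal/mol above the start for case A, along with a barrier of 16.9 kcal/mol for the way back of case A. A single starting conformer stands behind each barrier. The end of case A lies 1.7 kcal/mol above the start. The potential was trained to match ωB97M-V with def2-TZVPD. Now we move along the board to case B. C11 and C14 of case B trade places: C11 is on the side of O10 before the turn, C14 after the turn. Before the turn the torsion O10-C8-N13-C11 of case B is about -5°, at the transition state 61°, after the turn about 155°, and at the transition state the torsion O10-C8-N13-C14 of case B comes to -61°; it is about -160° before the turn and about 5° after the turn. At the transition state C11 and C14 of case B straddle the carbonyl plane and lean toward O10. At the saddle point C8-N13 of case B comes to 1.44 Å; it is 1.36 Å before the turn and 1.37 Å after the turn. Before the turn the angle sum at N13 of case B is 356°, at the transition state about 335°, after the turn 355°, and C8-O10 of case B reads 1.21 Å at the saddle point, against 1.22 Å before the turn and 1.22 Å after the turn. Before the turn C8-C12 of case B is 1.50 Å, at the transition state 1.48 Å, after the turn 1.50 Å. A turn about C8-C12 of case B comes with the motion: the departure from flat about C8-C12 of case B goes from about 40° before the turn to about 0° at the transition state and to about 50° after the turn. Here the energies give a climb of 12.9 kcal/mol to the saddle point for case B, and we write beside it a return barrier of case B of 11.8 kcal/mol. The end of case B lies 1.1 kcal/mol above the start. Each molecule has one located transition state here, and others may exist. We now set the numbers of the two drawings side by side on the board. The barrier of case A is 5.7 kcal/mol higher than that of case B. Our eyes go back along each drawing, past the nitrile and the piperidine on one side and the amino group and the hydroxyquinoline on the other. The molecules differ in more than the groups next to the axis.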